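The question is how high the barrier of this step is, and how the number depends on the kind of energy and the level of theory. In `C/[CH:3]=[N+:2](/C)[O-:4].CC(=O)[C:7](C)=[CH2:5]>>CC(=O)[C@@:7]1(C)[O:4][N:2](C)[C@@H:3](C)[CH2:5]1`, C3 bears a methyl group and a hydrogen and is double-bonded to N2, which bears a methyl group and O4. N2 carries the formal positive charge and O4 the negative one. C7 bears a methyl group and an acetyl group and is double-bonded to the methylene end C5.

The step drawn here, read from left to right, is a 1,3-dipolar cycloaddition of a nitrone to an alkene.

C3-C5 forms and O4-C7 forms. C3-N2 drops to a single bond and C5-C7 drops to a single bond. The product holds a five-membered ring.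

The forecaster reasoned that the acetyl group on C7 should help the interaction of dipole and alkene. The forecaster expected a cost in forming O4-C7 at a carbon bearing both a methyl and an acetyl group. The forecaster expected that cost to put the barrier a bit above that of a simple monosubstituted acceptor. The forecaster reasoned that turning two pi bonds into two sigma bonds should make the step strongly exothermic. The forecaster expected the new quaternary centre and the lost conjugation of the carbonyl to trim that gain.

Energies now enter the answer. Unless something else is named, barriers are counted from the separated molecules and given in electronic energy, in the gas phase, at ωB97M-V/def2-TZVP//B3LYP-D3(BJ)/def2-SVP. The path computed for this step runs through the exo saddle point. The calculation finds a barrier of 12.6 kcal/mol above the separated molecules, in electronic energy at ωB97M-V/def2-TZVP//B3LYP-D3(BJ)/def2-SVP in the gas phase. The blind forecast of 15.0 kcal/mol for the barrier in electronic energy above the separated molecules at ωB97M-V/def2-TZVP//B3LYP-D3(BJ)/def2-SVP in the gas phase turned out 2.4 kcal/mol too high.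

The kind of energy comes next. The zero-point correction brings a barrier of 14.4 kcal/mol above the separated molecules, in electronic energy with zero-point energy at ωB97M-V/def2-TZVP//B3LYP-D3(BJ)/def2-SVP in the gas phase. Enthalpy gives a barrier of 13.5 kcal/mol above the separated molecules, in enthalpy at ωB97M-V/def2-TZVP//B3LYP-D3(BJ)/def2-SVP in the gas phase.

The free energy of activation is the enthalpy of activation minus the temperature times the entropy of activation, for a chosen standard state.

For this saddle point the computed value is a barrier of 28.2 kcal/mol above the separated molecules, in free energy (harmonic, 1 atm) at ωB97M-V/def2-TZVP//B3LYP-D3(BJ)/def2-SVP in the gas phase. The treatment of the low modes gives a barrier of 28.3 kcal/mol above the separated molecules, in free energy (low modes after Grimme, 1 atm) at ωB97M-V/def2-TZVP//B3LYP-D3(BJ)/def2-SVP in the gas phase. The other standard state gives a barrier of 26.3 kcal/mol above the separated molecules, in free energy (harmonic, 1 M) at ωB97M-V/def2-TZVP//B3LYP-D3(BJ)/def2-SVP in the gas phase. The low-mode treatment at that standard state gives a barrier of 26.4 kcal/mol above the separated molecules, in free energy (low modes after Grimme, 1 M) at ωB97M-V/def2-TZVP//B3LYP-D3(BJ)/def2-SVP in the gas phase.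

Now the level of theory: one set of structures, the saddle point and the minima on both sides as optimised at B3LYP-D3(BJ)/def2-SVP, gives a barrier in electronic energy above the separated molecules in the gas phase of 5.4 kcal/mol at B3LYP-D3(BJ)/def2-SVP, 11.2 kcal/mol at M06-2X/6-311+G(d,p), 4.3 kcal/mol at PBE0-D3(BJ)/def2-SVP, 14.3 kcal/mol at ωB97X-D/def2-TZVP and 12.6 kcal/mol at ωB97M-V/def2-TZVP. First, set against B3LYP-D3(BJ)/def2-SVP, M06-2X/6-311+G(d,p)//B3LYP-D3(BJ)/def2-SVP raises the barrier, counted from the separated molecules, by 5.8 kcal/mol; both barriers are in electronic energy in the gas phase. Next, set against B3LYP-D3(BJ)/def2-SVP, PBE0-D3(BJ)/def2-SVP//B3LYP-D3(BJ)/def2-SVP lowers the barrier, counted from the separated molecules, by 1.1 kcal/mol; both barriers are in electronic energy in the gas phase. Last, set against B3LYP-D3(BJ)/def2-SVP, ωB97X-D/def2-TZVP//B3LYP-D3(BJ)/def2-SVP raises the barrier, counted from the separated molecules, by 8.9 kcal/mol; both barriers are in electronic energy in the gas phase.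

Where does the step lead? The geometry's own level assigns a -16.8 kcal/mol reaction energy between the minima at the two ends of the path, in electronic energy at B3LYP-D3(BJ)/def2-SVP in the gas phase. The reference level assigns a -23.7 kcal/mol reaction energy between the minima at the two ends of the path, in electronic energy at ωB97M-V/def2-TZVP//B3LYP-D3(BJ)/def2-SVP in the gas phase. The calculation also has a -35.3 kcal/mol reaction energy between the separate, relaxed molecules of the two sides, in electronic energy at ωB97M-V/def2-TZVP//B3LYP-D3(BJ)/def2-SVP in the gas phase. The blind forecast of -28.0 kcal/mol for the reaction energy in electronic energy between the separate, relaxed molecules of the two sides at ωB97M-V/def2-TZVP//B3LYP-D3(BJ)/def2-SVP in the gas phase turned out 7.3 kcal/mol too high.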